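Begin with me at the reactant end of the path, with the anion `C[C:2](=O)[O:9][N-:6][C:3](=[O:8])[C:1](C)(C)C1OCCO1`. Take a moment over what you see there. N6 carries the negative charge, and it has two neighbours, O9 and C3. O9 is joined to C2, the carbonyl carbon of an acetyl group. C3 is double-bonded to O8 and joined to C1. And C1? It bears two methyl groups and a five-membered ring holding two oxygen atoms.

Now the whole step as drawn: `C[C:2](=O)[O:9][N-:6][C:3](=[O:8])[C:1](C)(C)C1OCCO1>>C[C:2](=O)[O-:9].C[C:1](C)(C1OCCO1)[N:6]=[C:3]=[O:8]`.

The step drawn here, read from left to right, is a Lossen rearrangement of an O-acyl hydroxamate anion to an isocyanate and a carboxylate ion.

What must change? Compare the two sides atom by atom. On the right, C1 sits on N6, so C1-N6 forms. C3 has parted from C1, so C1-C3 breaks. O9 has gone off with C2 as `C[C:2](=O)[O-:9]`, so N6-O9 breaks. That makes one bond formed and two broken, and it leaves `C[C:1](C)([N:6]=[C:3]=[O:8])C1OCCO1` as the other product, in which C3-N6 rises to a double bond.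

You now have three bonds to follow and a path to walk. First, the terms we walk it in. By bond order is meant the Wiberg bond order in the IAO basis, by charge the IAO charge. The setting, unless another is named: electronic energy, B3LYP-D3(BJ)/ma-def2-SVP (with p functions on hydrogen), a conductor-like polarizable continuum model of water, with a barrier measured from the minimum at the reactant end of the path; the geometries were optimised in that medium too.

Fix your eye on C1-N6, C1-C3 and N6-O9. 1% of the way along the stretch of the path in which the bonds change, the electronic energy at B3LYP-D3(BJ)/ma-def2-SVP (with p functions on hydrogen) in a conductor-like polarizable continuum model of water lies 9.2 kcal/mol above the minimum at the reactant end of the path; C1-N6 measures 2.42 Å (bond order 0.02), C1-C3 measures 1.62 Å (0.87), N6-O9 measures 1.61 Å (0.81).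

Do these bonds change together or one after the other? Along the path N6-O9 changes before C1-N6, and along the path C1-N6 lags behind C1-C3. Along the path the bonds change in one stage.

Where does each bond reach half of its change? N6-O9 reaches half of its change at 29% of the stretch of the path in which the bonds change; C1-C3 reaches half of its change at 40% of that stretch; C1-N6 reaches half of its change at 60% of that stretch.

Now to the top of the climb. Where does the transition state lie? The transition state lies at 39% of that stretch. Is that early or late? Early or late is judged here by the bond orders: on average the three forming and breaking bonds have come 47% of their way at the transition state (early under 40%, late over 60%), which makes it central; the place on the way, in per cent of the stretch, is a second measure.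

Go back to C1-N6, C1-C3 and N6-O9 at that place. 39% of the way along the stretch of the path in which the bonds change, the electronic energy at B3LYP-D3(BJ)/ma-def2-SVP (with p functions on hydrogen) in a conductor-like polarizable continuum model of water lies 26.3 kcal/mol above the minimum at the reactant end of the path; C1-N6 measures 2.18 Å (bond order 0.24), C1-C3 measures 1.86 Å (0.48), N6-O9 measures 2.11 Å (0.28).

How high has the path gone? The calculation puts the climb at a 26.3 kcal/mol barrier in electronic energy above the minimum at the reactant end of the path at B3LYP-D3(BJ)/ma-def2-SVP (with p functions on hydrogen) in a conductor-like polarizable continuum model of water. Beside it you can set a 31.1 kcal/mol barrier in electronic energy above the minimum at the reactant end of the path at ωB97M-V/def2-TZVP//B3LYP-D3(BJ)/ma-def2-SVP (with p functions on hydrogen) in a conductor-like polarizable continuum model of water.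

At 39% of the stretch of the path in which the bonds change, the path is not yet at its end: the energy there lies 67.2 kcal/mol above the minimum at the product end of the path. Over the step the calculation finds a -40.9 kcal/mol reaction energy in electronic energy between the minima at the two ends of the path at B3LYP-D3(BJ)/ma-def2-SVP (with p functions on hydrogen) in a conductor-like polarizable continuum model of water.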